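`CC(C)(C)[C:4]#[N+:7][S-:8].FC(F)(F)[C:5]#[CH:6]`

Which bonds have to be made and which broken among the labelled atoms C4, C5, C6, N7 and S8? You read that off the reaction as drawn: `CC(C)(C)[C:4]#[N+:7][S-:8].FC(F)(F)[C:5]#[CH:6]>>CC(C)(C)[c:4]1[n:7][s:8][cH:6][c:5]1C(F)(F)F`. As drawn, from left to right, this step is a 1,3-dipolar cycloaddition of a nitrile sulfide to an alkyne.

Start with what has to be made: C4-C5 is one new bond and S8-C6 is the other. And what has to be broken? As drawn, no bond is lost outright. The triple bonds C4-N7 and C5-C6 each become a bond of a ring.

Now take the molecules one at a time. In `CC(C)(C)[C:4]#[N+:7][S-:8]` you have a reacting chain of three atoms: C4, N7 and S8. C4 bears a tert-butyl group and is triple-bonded to N7. N7 carries the formal positive charge and is singly bonded to S8. S8 carries the formal negative charge and has no other neighbour, which leaves C4 and S8 as the two ends of the chain.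

The partner, `[CH:6]#[C:5]C(F)(F)F`, is an alkyne. C5 bears a trifluoromethyl group, C6 bears a hydrogen, and the triple bond C5-C6 joins them.

Which end of the alkyne bonds to which end of the chain? As drawn, C5, the carbon with the trifluoromethyl group, bonds to C4, the carbon with the tert-butyl group. C6, the carbon with the hydrogen, bonds to S8.

What is new in `CC(C)(C)[c:4]1[n:7][s:8][cH:6][c:5]1C(F)(F)F` is a five-membered ring of C4, C5, C6, S8 and N7, with no formal charge on any atom. In that ring the two carbons bearing the substituents are neighbours, and C6 bears its hydrogen and S8.

Both barriers count from the separated molecules, at B3LYP-D3(BJ)/def2-SVP, with geometries and harmonic frequencies of that level, as ideal gases at 298.15 K and 1 atm each; in this class two molecules meet at the saddle point. Added here are the changes in zero-point energy and thermal enthalpy and the entropy term, which is minus the temperature times the change in entropy. In electronic energy 2.4 kcal/mol, in free energy 15.1 kcal/mol: this reaction's correction comes to +12.7 kcal/mol. By itself the entropy term is +12.2 kcal/mol: two molecules that moved freely are one unit at the saddle point, and that motion is now vibration. In the 337 reactions counted for this class the median correction is +12.0 kcal/mol, four in five from +10.6 kcal/mol to +13.8 kcal/mol; here it lies inside that range. For a further reaction of the class: its electronic barrier plus 12.0 kcal/mol, margin 1.8 kcal/mol: enough in at least four of five counted reactions. For this reaction the sum is 14.4 kcal/mol, the computed barrier 15.1 kcal/mol: a gap of 0.7 kcal/mol, inside the margin.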